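`Oc1ccc(/[CH:1]=[CH:6]/[CH2:9][O:2][CH:5]=[CH2:4])cc1`

Let us start with the bonds. C4-C1 forms and O2-C9 breaks, and that is the whole of the making and breaking as drawn. Around them the double bonds move: C5-O2 rises to a double bond, C9-C6 rises to a double bond, C4-C5 drops to a single bond and C6-C1 drops to a single bond. Here is the reaction with its labels, `Oc1ccc(/[CH:1]=[CH:6]/[CH2:9][O:2][CH:5]=[CH2:4])cc1>>Oc1ccc([C@@H:1]([CH2:4][CH:5]=[O:2])[CH:6]=[CH2:9])cc1`.

We read the starting structure `Oc1ccc(/[CH:1]=[CH:6]/[CH2:9][O:2][CH:5]=[CH2:4])cc1` from one end. C4 is the terminal methylene of the vinyl ether, C5 bears O2, O2 is joined to the methylene C9, and C9 leads through C6 to C1, the carbon that carries the hydroxyphenyl ring. The reacting atoms form a ring of six atoms at the transition state, and we have two shapes for that ring: a chair and a boat. The bonds that change are identical in both. C1 becomes a stereocentre in the product. The chair path ends at `[CH2:9]=[CH:6][C@H:1]([CH2:4][CH:5]=[O:2])c1ccc(O)cc1`, the boat path at `[CH2:9]=[CH:6][C@@H:1]([CH2:4][CH:5]=[O:2])c1ccc(O)cc1`, and the two structures are mirror images. The hand drawn at C1 is arbitrary: the reactant is achiral, and each path gives both enantiomers.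

What is open, then? How far has each of the two key bonds come at each transition state? How high is each barrier from the common reactant? What separates the two transition states?

We take the bonds at the saddle points, with one convention stated: charges are IAO charges and bond orders are Wiberg bond orders in the IAO basis, at B3LYP-D3(BJ)/def2-SVP. In the chair, O2-C9 has made 61% of its change in bond order at the chair transition state, and O2-C9 is further along than C4-C1 at the chair transition state. Turning to the boat, O2-C9 has made 67% of its change in bond order at the boat transition state, and at the boat transition state, O2-C9 is further along than C4-C1. As for the place of each saddle point along its path, the transition state is central in both paths.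

Now the energies, and for those we fix our terms: the level is ωB97M-V/def2-TZVP//B3LYP-D3(BJ)/def2-SVP in the gas phase and the energies are given in electronic energy, unless something else is named; a barrier is counted from the reactant at its lowest located minimum. What does each path release? The two products are mirror images at C1, and the reaction energy in electronic energy between the separate, relaxed molecules of the two sides at ωB97M-V/def2-TZVP//B3LYP-D3(BJ)/def2-SVP in the gas phase on the chair path, -13.0 kcal/mol, and that on the boat path, -13.0 kcal/mol, are about the same. The barriers are the next question. By the calculation, going from the chair path to the boat path raises the barrier in electronic energy above the reactant at its lowest located minimum at ωB97M-V/def2-TZVP//B3LYP-D3(BJ)/def2-SVP in the gas phase by 4.1 kcal/mol, from 33.2 kcal/mol to 37.3 kcal/mol. On that count, the chair path is favoured over the boat path, of the paths computed.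

Where do the two transition states differ? We go through the quantities one at a time. For the breaking bond, the share of its change in bond order that O2-C9 has made at the chair transition state, 61%, is smaller than that at the boat transition state, 67%. For the terminal carbon of the vinyl ether, the chair has C4 with a charge of -0.32 e at the chair transition state, and the boat has C4 with a charge of -0.34 e at the boat transition state. For the remaining quantities, the two paths are about the same in the share of its change in bond order that C4-C1 has made, the charge on O2, the charge on C9 and the charge on C1, all at the transition state.

One thing is left on the board: how do the barriers look at the level of the geometries themselves? There, the barrier in electronic energy above the reactant at its lowest located minimum at B3LYP-D3(BJ)/def2-SVP in the gas phase on the chair path, 27.7 kcal/mol, is lower than that on the boat path, 30.7 kcal/mol.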